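`CCC[C:6]#[N+:10][CH-:8][C:3]1=[C:9]([CH3:2])CCC1>>CCC/[CH:6]=[N:10]/[CH:8]=[C:3]1/CCC[C:9]1=[CH2:2]`

`Fc1cc(F)cc([C:6]#[N+:10][CH-:8][C:3]2=[C:9]([CH3:2])CCC2)c1>>Fc1cc(F)cc(/[CH:6]=[N:10]/[CH:8]=[C:3]2/CCC[C:9]2=[CH2:2])c1`

The pair shown is made of two reactions of a single class: each time, from left to right as drawn, a [1,6] shift of hydrogen from a methyl group, cis to the dipole on the far carbon of the vinyl group, to the nitrile carbon of a C-vinyl nitrile ylide, giving a 2-azatriene.

One group is exchanged between the two drawings: C6 bears a propyl group in the propyl member and a 3,5-difluorophenyl group in the 3,5-difluorophenyl member. On the left-hand side of each reaction stands a five-membered ring that carries a methyl group and a side chain. In that ring, C3 and C9 are joined by a double bond. C9 bears the methyl carbon C2, which holds H2. C3 bears C8, a carbon with a formal negative charge; C8 is bonded to N10, which has a formal positive charge, and N10 is joined to C6 by a triple bond. The right-hand side of each reaction is a neutral molecule in which the former H2 stands on C6. In both members, the new bond is H2-C6, and H2-C2 breaks. C2-C9 rises to a double bond, and C2 is then a methylene end on the ring. C3-C8 rises to a double bond, and C9-C3 drops to a single bond. The triple bond at C6 is drawn as a double bond on the right-hand side, and the formal charges on N10 and C8 are gone. On both sides the exchanged group sits directly on C6, an atom whose bonds change. In the 3,5-difluorophenyl member, the two fluorine atoms stand further off, on the meta carbons of the aryl ring.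

Both reaction energies are defined alike: the difference between the reactant and the product, each at its lowest located minimum, with the left-hand side subtracted; reactants and products keep the structures optimised at B3LYP-D3(BJ)/def2-SVP, where their harmonic frequencies are computed as well; the four reaction energies are computed at B3LYP-D3(BJ)/def2-SVP for the gas phase; which member has the lower, that is the more negative, reaction energy is said only for differences above 1.0 kcal/mol; the zero-point-corrected energy of a molecule is its electronic energy together with what its harmonic vibrations hold at absolute zero.

The propyl member has a reaction energy of -20.0 kcal/mol in electronic energy, the 3,5-difluorophenyl member one of -22.6 kcal/mol; the two differ by 2.6 kcal/mol, with the 3,5-difluorophenyl member the lower.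

In the zero-point-corrected energy, -19.1 kcal/mol is computed as the reaction energy of the propyl member, -21.6 kcal/mol as that of the 3,5-difluorophenyl member, so that the 3,5-difluorophenyl member lies 2.5 kcal/mol lower.

Run the 3,5-difluorophenyl member's reaction forwards and the propyl member's backwards, on paper: the energy of that exchange is the 3,5-difluorophenyl member's reaction energy less the propyl member's.

The shifts from electronic energy to the zero-point-corrected energy are +0.9 kcal/mol (the propyl member) and +1.0 kcal/mol (the 3,5-difluorophenyl member); the difference was -2.6 kcal/mol and becomes -2.5 kcal/mol: a change of 0.1 kcal/mol.

Within the class (123 counted pairs from 113 reactions), signs aside, the median is 1.0 kcal/mol for a reaction energy's shift and 0.2 kcal/mol for a difference's change, and 0.3 kcal/mol bounds the change in eight pairs out of ten; 88 pairs can be ranked in electronic energy, and in the zero-point-corrected energy the ranking is unchanged in 85, reversed in none and lost, as too close, in 3; this pair was itself counted for the class.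

Looking ahead to the next pair of this class, the difference in electronic energy serves as the estimate in the zero-point-corrected energy, to within 0.3 kcal/mol eight times out of ten; the ranking is kept in 85 of 88 ranked pairs; for a single reaction energy the median shift is 1.0 kcal/mol: at least twice a difference's 0.2 kcal/mol; agreement between the two settings is counted; the accuracy of the harmonic treatment is a separate matter.

Carried over unchanged, this pair's difference would be off by 0.1 kcal/mol, within the 0.3 kcal/mol allowed; the ranking is the same both times: the 3,5-difluorophenyl member lies lower in electronic energy and in the zero-point-corrected energy.

How often such an estimate holds was counted on some computed cases of the class; for further cases it may hold less often.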